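How far apart do two calculations put the barrier of this step, and what do I allow for on a next one of its kind? Good question; let us start from the drawing. Take the step as written: `CC(=O)[C:6]1([N+:8](=[O:4])[O-:3])CCCCC[CH2:1]1>>CC(=O)[C:6]1=[CH:1]CCCCC1.[N:8](=[O:4])[OH:3]`. The step drawn here, read from left to right, is a five-centre loss of nitrous acid from a nitroalkane.

The reactant is a seven-membered carbon ring. One ring carbon, C6, bears no hydrogen: it carries an acetyl group and a nitro group, joined through N8. That nitrogen has a formal positive charge, with O4 drawn double to it and O3 drawn single with a formal negative charge. The ring neighbour of C6 is C1, a methylene carbon, and H1 is one of its two hydrogens.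

Now look at what has to change. The H1-C1 bond breaks, and the H1-O3 bond forms. The C6-N8 bond breaks too, and the whole nitrogen group leaves the ring. The C1-C6 bond rises to a double bond, and in the new ring C6 bears the acetyl group and C1 a single hydrogen. The second product is nitrous acid, with the former H1 on O3.

The geometries come from B3LYP-D3(BJ)/def2-SVP; the barriers, electronic energies in the gas phase, count from the reactant at its lowest located minimum. This step's barrier reads 44.5 kcal/mol at M06-2X/def2-TZVP and 43.1 kcal/mol at ωB97M-V/def2-TZVP, a move by -1.4 kcal/mol. The median move among 94 steps of its class computed alike is -1.5 kcal/mol; between -1.8 kcal/mol and -1.0 kcal/mol fall eight of ten moves: this step lies inside that span. Take the barrier at M06-2X/def2-TZVP of a next step computed alike and add the median of its class; the barrier at ωB97M-V/def2-TZVP should lie within 0.5 kcal/mol of that: eight of ten or more of the counted steps lay inside. If nothing is added, this step's barrier at M06-2X/def2-TZVP is 1.4 kcal/mol off the one at ωB97M-V/def2-TZVP; after the median is added the sum, 43.0 kcal/mol, stands 0.1 kcal/mol away, within the allowance. None of the 94 steps counted is this step.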